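Which new bond trails along the path of this ring closure? Note to self, start from the drawing: `C[N-:9][N+:4]#[C:6]c1c(F)c(F)c(F)c(F)c1F.CN(C)[C:8]#[N:7]>>CN(C)[c:8]1[n:9](C)[n:4][c:6](-c2c(F)c(F)c(F)c(F)c2F)[n:7]1`

The step drawn here, read from left to right, is a 1,3-dipolar cycloaddition of a nitrile imine to a cyano group.

Partner A is `C[N-:9][N+:4]#[C:6]c1c(F)c(F)c(F)c(F)c1F`, which bears N4, C6 and N9, and partner B is `CN(C)[C:8]#[N:7]`, which bears N7 and C8. Reading partner A: N9 carries a methyl group and the formal negative charge, N4 carries the formal positive charge, and C6 carries a benzene ring with five fluorines. Reading partner B: C8 carries the dimethylamino group, and N7-C8 is drawn as a triple bond. C6-N4 is drawn triple as well. C6-N7 and N9-C8 are the new bonds, so a five-membered ring closes, with N4 as its fifth atom. Open questions: do the two new bonds grow evenly, is there an intermediate on the way, and where does the saddle point sit between the two ends?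

Geometry comes next. The saddle point shows lengths of 2.01 Å for C6-N7 and 2.57 Å for N9-C8 at the transition state. The finished ring has C6-N7 measuring 1.36 Å at the product end of the path and N9-C8 measuring 1.37 Å.

Now the electronic picture of the same structure. By bond order is meant the Wiberg bond order in the IAO basis. The bond order of C6-N7 at the transition state, 0.32, is larger than that of N9-C8, 0.13. C6-N7 has covered 25% of the way to its product bond order at the transition state, and N9-C8 has covered 10% of the way to its product bond order. Along the path N9-C8 lags behind C6-N7. For the two bonds drawn triple, the calculation has an N7-C8 bond order of 2.48 at the transition state and a C6-N4 bond order of 1.91.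

Where does this place the saddle point? The two forming bonds have made 18% of their change in bond order on average, and the transition state is early. The path runs in one stage.

Now the cost. Energies are given in electronic energy at B3LYP-D3(BJ)/def2-SVP in the gas phase and a barrier is counted from the separated molecules, unless something else is named. What does it take to bend each partner into shape, and what comes back from their contact? The 14.0 kcal/mol of electronic energy to distort partner A, the 3.0 kcal/mol of electronic energy to distort partner B and the electronic interaction energy of -12.8 kcal/mol between them add up to the barrier of 4.2 kcal/mol in electronic energy above the separated molecules at B3LYP-D3(BJ)/def2-SVP in the gas phase.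

Which orbital pair lies closer in energy? The gap from the HOMO of partner B to the LUMO of partner A, 4.5 eV, is smaller than the gap from the HOMO of partner A to the LUMO of partner B, 7.4 eV.

And where does the step end? The calculation gives a -85.0 kcal/mol reaction energy at B3LYP-D3(BJ)/def2-SVP in the gas phase, in electronic energy, between the separate, relaxed molecules of the two sides.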